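Could you walk me through this step, from the drawing to the transition state?

Gladly, and we begin with the drawing: `c1ccc([C:1]#[N+:6][S-:8])cc1.CCC[CH:7]=[CH2:2]>>CCC[C@H:7]1[S:8][N:6]=[C:1](c2ccccc2)[CH2:2]1`. Partner A is `[S-:8][N+:6]#[C:1]c1ccccc1`, which bears C1, N6 and S8, and partner B is `[CH2:2]=[CH:7]CCC`, which bears C2 and C7. C1 carries the phenyl ring and is joined to N6, which is joined in turn to S8. N6 bears the formal positive charge and S8 the negative one. On the other side, C7 carries the propyl group and C2 is the unsubstituted methylene end of the alkene.

Which bonds have to change? Two bonds form: C1-C2 and S8-C7. C2-C7 drops to a single bond. C1-N6 is drawn triple on the left and double in the product. No bond breaks outright. The product holds a five-membered ring.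

The step drawn here, read from left to right, is a 1,3-dipolar cycloaddition of a nitrile sulfide to an alkene.

Now, what could one foresee from the structures alone? A blind forecaster reasoned that C2 would meet C1 first because the electron-rich terminal carbon should engage the electrophilic dipole carbon. It expected C1-C2 to be noticeably formed at the transition state. It expected S8-C7 to be much longer there, with sulfur lagging as it swings in over C7. The forecaster concluded that C1-C2 would be further along than S8-C7. The forecaster argued that partner A should be an intrinsically reactive dipole and partner B an ordinary unactivated alkene, and that the barrier from the complex should rest on that pairing.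

So let us go to the saddle point itself. The calculation locates it with a single imaginary frequency of 322i cm-1. The optimised structure has C1-C2 at 2.25 Å and S8-C7 at 2.80 Å at the transition state. For scale, the finished ring has C1-C2 measuring 1.52 Å at the product end of the path and S8-C7 measuring 1.86 Å. For the carbon-carbon distance, the blind forecast of 2.20 Å for C1-C2 at the transition state came out 0.05 Å too short, which counts as a hit. The forecast of 2.55 Å for S8-C7 came out 0.25 Å too short.

How far has each bond come at that point? Bond orders are Wiberg bond orders in the IAO basis and charges are IAO charges, at B3LYP-D3(BJ)/def2-SVP. C1-C2 stands at 28% of its change in bond order at the transition state, and S8-C7 stands at 24% of its change in bond order. On their relative progress, the blind forecast that C1-C2 would be further along than S8-C7 at the transition state stays open: the calculation does not settle it. Of the multiple bonds in the drawing, the saddle point has C1-N6 with a bond order of 2.12 at the transition state and C2-C7 with a bond order of 1.66. The two forming bonds have made 26% of their change in bond order on average. This is an early transition state.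

How high is the climb, then? Energies are given in electronic energy at ωB97M-V/def2-TZVP//B3LYP-D3(BJ)/def2-SVP in the gas phase and a barrier is counted from the complex of the two partners, unless something else is named. The calculation arrives at a barrier that comes to 15.1 kcal/mol in electronic energy above the complex of the two partners at ωB97M-V/def2-TZVP//B3LYP-D3(BJ)/def2-SVP in the gas phase. The blind forecast of 11.0 kcal/mol for the barrier in electronic energy above the complex of the two partners at ωB97M-V/def2-TZVP//B3LYP-D3(BJ)/def2-SVP in the gas phase came out 4.1 kcal/mol too low.

What does it cost to bend each partner into its shape at the saddle point? The electronic distortion energy of partner B at B3LYP-D3(BJ)/def2-SVP in the gas phase, 4.7 kcal/mol, is smaller than that of partner A, 14.3 kcal/mol. Set against that cost stands an electronic interaction energy of -14.3 kcal/mol between the two distorted partners at the transition state at B3LYP-D3(BJ)/def2-SVP in the gas phase. The 14.3 kcal/mol of electronic energy to distort partner A, the 4.7 kcal/mol of electronic energy to distort partner B and the electronic interaction energy of -14.3 kcal/mol between them add up to the barrier of 4.7 kcal/mol in electronic energy above the separated molecules at B3LYP-D3(BJ)/def2-SVP in the gas phase.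

And where does the step end? The path has a single stage. Its two ends are separated by a reaction energy of -46.7 kcal/mol in electronic energy between the minima at the two ends of the path at ωB97M-V/def2-TZVP//B3LYP-D3(BJ)/def2-SVP in the gas phase.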